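The structures of this step, `C[N+:5](=[CH2:9])[CH-:4]/[C:2](C)=[C:1](/C(F)(F)F)[CH3:10]>>C[N:5]([CH3:9])/[CH:4]=[C:2](/C)[C:1](C(F)(F)F)=[CH2:10]`, put every reacting atom within a short chain. On the left, N5 carries the positive formal charge, a methyl group and a double bond to the methylene carbon C9. Its third neighbour, C4, carries the negative formal charge and is bonded to C2. C2 bears a methyl group and a double bond to C1. C1 bears the trifluoromethyl group and the methyl carbon C10, and one hydrogen of that methyl group is H10. On the right, both formal charges are gone, N5 carries two methyl groups, and C9 has become one of them. C10 has become a methylene end.

As drawn, from left to right, this step is a [1,6] shift of hydrogen from a methyl group, cis to the dipole on the far carbon of the vinyl group, to the methylene end of a vinyl azomethine ylide, giving an N-methyl-1-aminodiene.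

H10-C9 forms and H10-C10 breaks. C10-C1 rises to a double bond, as does C2-C4, while C1-C2 drops to a single bond, as does N5-C9.

How high is the barrier of this saddle point? From where is it counted, and what becomes of the number when the level of theory or the medium is changed?

A number needs a convention, and here it is this: unless something else is named, an energy here is an electronic energy at ωB97M-V/def2-TZVP on geometries from B3LYP-D3(BJ)/def2-SVP in the gas phase and a barrier is counted from the reactant at its lowest located minimum. On that footing the shift of H10 has a barrier of 6.6 kcal/mol at ωB97M-V/def2-TZVP//B3LYP-D3(BJ)/def2-SVP in the gas phase, in electronic energy, above the reactant at its lowest located minimum.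

The count can also start from the minimum that lies at the reactant end of the path, and from there the calculation has a barrier of 6.6 kcal/mol at ωB97M-V/def2-TZVP//B3LYP-D3(BJ)/def2-SVP in the gas phase, in electronic energy, above the minimum at the reactant end of the path.

The next question concerns the level of theory, with the geometries kept as they are. Here, on the geometries optimised at B3LYP-D3(BJ)/def2-SVP, the saddle point's and those of the minima on both sides, the barrier in electronic energy above the reactant at its lowest located minimum in the gas phase comes to 3.3 kcal/mol at B3LYP-D3(BJ)/def2-SVP, 3.8 kcal/mol at B3LYP-D3(BJ)/6-31G(d), 5.3 kcal/mol at ωB97X-D/6-311+G(d,p) and 6.6 kcal/mol at ωB97M-V/def2-TZVP.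

Two of these values can be held directly against the level of the geometries. Set against B3LYP-D3(BJ)/def2-SVP, B3LYP-D3(BJ)/6-31G(d)//B3LYP-D3(BJ)/def2-SVP moves the barrier, counted from the reactant at its lowest located minimum, by 0.5 kcal/mol: the two values count as about the same; both barriers are in electronic energy in the gas phase. Set against B3LYP-D3(BJ)/def2-SVP, ωB97X-D/6-311+G(d,p)//B3LYP-D3(BJ)/def2-SVP raises the barrier, counted from the reactant at its lowest located minimum, by 2.0 kcal/mol; both barriers are in electronic energy in the gas phase.

The medium comes last, through two solvents with two continuum models each. For the opening case, the barrier, counted from the reactant at its lowest located minimum, moves by 0.4 kcal/mol on the way from the gas phase into a conductor-like polarizable continuum model of acetonitrile, at B3LYP-D3(BJ)/def2-SVP, in electronic energy: the two values count as about the same. With the other model of that solvent, the barrier, counted from the reactant at its lowest located minimum, moves by 0.4 kcal/mol on the way from the gas phase into the SMD (solvation model based on density) continuum model of acetonitrile, at B3LYP-D3(BJ)/def2-SVP, in electronic energy: the two values count as about the same. Turning to the second solvent, the barrier, counted from the reactant at its lowest located minimum, moves by 0.3 kcal/mol on the way from the gas phase into a conductor-like polarizable continuum model of toluene, at B3LYP-D3(BJ)/def2-SVP, in electronic energy: the two values count as about the same. With its other model, the barrier, counted from the reactant at its lowest located minimum, moves by 0.2 kcal/mol on the way from the gas phase into the SMD (solvation model based on density) continuum model of toluene, at B3LYP-D3(BJ)/def2-SVP, in electronic energy: the two values count as about the same.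

Where does the step lead? Its end is the diene `[CH2:10]=[C:1](/[C:2](C)=[CH:4]\[N:5](C)[CH3:9])C(F)(F)F`, with C4 and C2 joined by a double bond and C1 and C10 by another.

The step has a reaction energy of -21.1 kcal/mol at B3LYP-D3(BJ)/def2-SVP in the gas phase, in electronic energy, between the minima at the two ends of the path.

The step has a reaction energy of -23.8 kcal/mol at ωB97M-V/def2-TZVP//B3LYP-D3(BJ)/def2-SVP in the gas phase, in electronic energy, between the minima at the two ends of the path.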